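Which bonds change in the step `C/[N+:5]([CH2-:3])=[CH:9]\C#N.CO[C:7](C)=[CH2:6]>>CO[C@@:7]1(C)[CH2:3][N:5](C)[C@H:9](C#N)[CH2:6]1`, and what barrier does it have? In one reactant, N5 bears a methyl group, C9 bears a cyano group and one hydrogen, and C3 is a methylene end with two hydrogens. In the other reactant, C7 bears a methoxy group and a methyl group, and C6 is a methylene end with two hydrogens.

The step drawn here, read from left to right, is a 1,3-dipolar cycloaddition of an azomethine ylide to an alkene.

The ylide is drawn with formal charges, plus on N5 and minus on C3. C3 is joined to N5 by a single bond and N5 is doubly bonded to C9, so the chain C3, N5, C9 has C3 and C9 as its two carbon ends. The alkene offers the double bond between C6 and C7, with C6 carrying two hydrogens and C7 carrying none. Each carbon end of the ylide bonds to one carbon of the alkene. The cyano-bearing C9 meets the methylene carbon C6, so C9-C6 forms. The methylene carbon C3 meets C7, the carbon with the methoxy and methyl groups, so C3-C7 forms. C6-C7 drops to a single bond, and so does N5-C9. The transition state of this step has the endo shape. Endo and exo go by the alkene's methyl group here, and not by its ether group.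

The product `CO[C@:7]1(C)[CH2:6][C@@H:9](C#N)[N:5](C)[CH2:3]1` holds a new five-membered ring of C3, N5, C9, C6 and C7. N5 now carries no formal charge, and C7 and C9 are stereocentres.

Geometries from B3LYP-D3(BJ)/def2-SVP; on them electronic energies in the gas phase, barriers from the separated molecules.

Between B3LYP-D3(BJ)/def2-SVP and B3LYP-D3(BJ)/def2-TZVP this step's barrier moves by +3.4 kcal/mol: from 7.5 kcal/mol to 10.9 kcal/mol.

In its class, 61 steps computed alike, the same change comes to +3.4 kcal/mol in the median and to between +2.9 kcal/mol and +4.0 kcal/mol in eight of ten: this step lies inside that span.

The barrier at B3LYP-D3(BJ)/def2-SVP with the class's median added came within 0.6 kcal/mol of the barrier at B3LYP-D3(BJ)/def2-TZVP in eight of ten or more of these steps: allow for as much on a next step of the class.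

On this step itself 7.5 kcal/mol with the median added gives 10.9 kcal/mol, 0.0 kcal/mol from the 10.9 kcal/mol at B3LYP-D3(BJ)/def2-TZVP: within that allowance; without the median added the miss is 3.4 kcal/mol; this step is one of the 61 steps counted.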